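What has to be made and what has to be broken, and between which labelled atoms, in `[CH2:7]=[O+:6][O-:5].c1cc([CH:1]=[CH2:9])cs1>>c1cc([C@H:1]2[CH2:7][O:6][O:5][CH2:9]2)cs1`? As drawn, from left to right, this step is a 1,3-dipolar cycloaddition of a carbonyl oxide to an alkene. On the left you have two molecules. The carbonyl oxide is `[CH2:7]=[O+:6][O-:5]`, and the alkene is `c1cc([CH:1]=[CH2:9])cs1`. On the right you have one molecule, `c1cc([C@H:1]2[CH2:7][O:6][O:5][CH2:9]2)cs1`. Which bonds are new? C7-C1 forms, joining the carbon of the carbonyl oxide to the alkene carbon that bears the thiophene ring. O5-C9 forms as well, joining the terminal oxygen of the carbonyl oxide to the methylene end of the alkene. And which are gone? No pair of atoms is left unbonded: C7-O6 drops to a single bond, and C1-C9 drops to a single bond. What sits at the reacting atoms? C7 and C9 each carry two hydrogens, and C1 carries one hydrogen and the thiophene ring, attached through a ring carbon that has no bond to the sulfur. On the left, O6 carries a formal positive charge and O5 a formal negative charge; on the right, neither carries a charge. The new ring on the right has five members, three carbons and two oxygens, with the oxygens bonded to each other. C1 is drawn there with a stereo mark, but it is not a stereocentre: only the labels tell its two ring arms apart. A single level serves throughout, B3LYP-D3(BJ)/def2-SVP in the gas phase, for geometries and harmonic frequencies too; each reaction energy is the difference between the separate, relaxed molecules of the two sides: what the product side has, less what the reactant side has; throughout this class two molecules become one; each species counts as an ideal gas at 1 atm, 298.15 K. For this step the calculation gives a reaction energy of -64.3 kcal/mol in electronic energy and of -46.4 kcal/mol in free energy: its correction is +17.9 kcal/mol. Two molecules end as one, so free motion has turned into vibration: the entropy term alone comes to +13.8 kcal/mol; zero-point energy and thermal enthalpy make up the other +4.1 kcal/mol of the correction. For the 22,021 computed steps of whatever class in which two molecules become one, the largest with 28 non-hydrogen atoms, around a median of +18.1 kcal/mol, four in five of the corrections lie from +16.1 kcal/mol to +19.7 kcal/mol; without a class to go by, the estimate is the electronic reaction energy plus 18.1 kcal/mol, give or take 2.0 kcal/mol. That count is mostly of cycloadditions, though, and a whole class of any kind can lie outside its margin, often at about 15 kcal/mol. In this one class 241 steps are counted: median correction +17.9 kcal/mol, four fifths of them between +17.2 kcal/mol and +18.6 kcal/mol; the step told here stands inside that range. The reaction energy in free energy of a further step of this class is estimated by its electronic reaction energy plus 17.9 kcal/mol, the margin being 0.7 kcal/mol (how far that range reaches from its median); what the margin covers is the correction's spread, not the error of a reaction energy. Here the rule by the count of molecules yields -46.2 kcal/mol and the calculation -46.4 kcal/mol: a gap of 0.2 kcal/mol, inside that rule's margin of 2.0 kcal/mol. The class's rule on this step: -64.3 kcal/mol plus 17.9 kcal/mol gives -46.4 kcal/mol, which is the computed value to the tenth; the nearer estimate is the class's.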